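`C[C@H:2]1[CH:8]=[C:1](c2ccc([N+](=O)[O-])cc2)[CH2:5][C:6]1=[O:4]`

The starting material is a ketone in a five-membered ring that also holds one carbon-carbon double bond. Go round the ring from the carbonyl. C6 carries the oxygen O4. On one side of it stands C2, which carries a methyl group and a hydrogen. C2 is joined to C8, which carries one hydrogen, and C8 is double-bonded to C1, which carries the nitrophenyl group. C5, a plain methylene, links C1 back to C6.

The drawn change is the loss of carbon monoxide. C2-C6 breaks, C5-C6 breaks, C6-O4 rises to a triple bond, and C6 leaves with O4 as `[C-:6]#[O+:4]`. What stays behind is a diene: C2-C8 rises to a double bond, C1-C5 rises to a double bond, and C8-C1 drops to a single bond.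

These bond changes are identical on both routes. The fork lies in the geometry of the double bond between C2 and C8, the one that carries the methyl group. The E-alkene path runs from `C[C@H:2]1[CH:8]=[C:1](c2ccc([N+](=O)[O-])cc2)[CH2:5][C:6]1=[O:4]` to `[CH2:5]=[C:1](/[CH:8]=[CH:2]/C)c1ccc([N+](=O)[O-])cc1`, and the Z-alkene path runs from `C[C@@H:2]1[CH:8]=[C:1](c2ccc([N+](=O)[O-])cc2)[CH2:5][C:6]1=[O:4]` to `[CH2:5]=[C:1](/[CH:8]=[CH:2]\C)c1ccc([N+](=O)[O-])cc1`. The two drawn ketones differ only in the handedness at C2, and they are mirror images, but either enantiomer can take either path.

From the structures alone, the forecaster reasoned that the ring would open with the methyl on C2 turning one of two ways. A methyl turning outward should give the E-alkene, and a methyl turning inward should give the Z-alkene. The forecaster reasoned that the inward methyl would be pushed toward the C5 hydrogens and the aryl group on C1 at the transition state, but was mistaken about the aryl group, which points out from the ring, away from that methyl. The forecaster argued that alkyl groups would prefer the outward turn in ring openings of this sort. The forecaster expected that the E-alkene path would have the lower barrier. The forecaster judged that the gap would be of the size a methyl normally shows between an inward and an outward turn.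

The level is ωB97M-V/def2-TZVP//B3LYP-D3(BJ)/def2-SVP in the gas phase and the energies are given in electronic energy, unless something else is named; a barrier is counted from the reactant at its lowest located minimum. On the ranking of the two paths, the blind forecast that the E-alkene path would have the lower barrier holds: the barrier in electronic energy above the reactant at its lowest located minimum at ωB97M-V/def2-TZVP//B3LYP-D3(BJ)/def2-SVP in the gas phase on the Z-alkene path, 60.1 kcal/mol, is higher than that on the E-alkene path, 54.5 kcal/mol. The blind forecast of 3.0 kcal/mol for the gap by which the E-alkene path would lie below the other, both barriers taken in electronic energy above the reactant at its lowest located minimum at ωB97M-V/def2-TZVP//B3LYP-D3(BJ)/def2-SVP in the gas phase, came out 2.6 kcal/mol too small. The E-alkene path is favoured over the Z-alkene path, of the paths computed, and the barrier in electronic energy above the reactant at its lowest located minimum at ωB97M-V/def2-TZVP//B3LYP-D3(BJ)/def2-SVP in the gas phase of the E-alkene path lies 5.6 kcal/mol below that of the Z-alkene path.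

Now to the transition states themselves, and to what the breaking bonds are doing there. By bond order is meant the Wiberg bond order in the IAO basis, by charge the IAO charge, at B3LYP-D3(BJ)/def2-SVP. How far has the ring come apart when each path reaches its transition state? The two paths are about the same in the share of its change in bond order that C2-C6 has made, the charge on C2, the charge on C5 and the charge on C6, all at the transition state. The bond to look at next is C5-C6, the link between the carbonyl carbon and the methylene. For that bond, the share of its change in bond order that C5-C6 has made at the Z-alkene transition state, 60%, is larger than that at the E-alkene transition state, 54%. Taking the Z-alkene transition state on its own, at the Z-alkene transition state, C2-C6 and C5-C6 are about equally far along.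

Each path ends at its diene plus carbon monoxide, and the two dienes differ only in the geometry at C2 and C8. For these end points, the reaction energy in electronic energy between the separate, relaxed molecules of the two sides at ωB97M-V/def2-TZVP//B3LYP-D3(BJ)/def2-SVP in the gas phase on the E-alkene path, 24.4 kcal/mol, is lower than that on the Z-alkene path, 26.7 kcal/mol.

One check remains, with the method that supplied the geometries. The barrier in electronic energy above the reactant at its lowest located minimum at B3LYP-D3(BJ)/def2-SVP in the gas phase on the E-alkene path, 52.4 kcal/mol, is lower than that on the Z-alkene path, 57.8 kcal/mol.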